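Let us start at the board with the step as drawn: `C/[N:1]=[CH:2]/[CH:3]=[C:4](/CC#N)[CH3:9]>>C[NH:1]/[CH:2]=[CH:3]\[C:4](CC#N)=[CH2:9]`. N1 carries a methyl group and is joined by a double bond to C2, which bears one hydrogen. C2 is tied to C3, and C3 is joined by a double bond to C4. C4 holds two groups: the methyl group of C9, and a methylene that carries the cyano group. So H9 is bonded to C9 at one end of the chain, and N1 stands at the other end. In the product the former H9 is on N1: the N-H bond forms and H9-C9 breaks. C9-C4 rises to a double bond, and so does C3-C2. C4-C3 drops to a single bond, and so does C2-N1. As drawn, from left to right, this step is a [1,5] sigmatropic shift of hydrogen from a methyl group, cis to the imine carbon and facing the lone pair of nitrogen, to the nitrogen of a 1-azadiene, giving a dienamine.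

The saddle point and the minima on both sides are optimised at B3LYP-D3(BJ)/def2-SVP, and each other level we take up is a single point on those geometries. Two questions go on the board. How high does the saddle point stand above the reactant? And how far does that number differ from one level to another?

The setting, unless another is named: electronic energy, B3LYP-D3(BJ)/def2-SVP, the gas phase, with a barrier measured from the reactant at its lowest located minimum. For the geometry's own level, the calculation gives a barrier of 26.8 kcal/mol above the reactant at its lowest located minimum, in electronic energy at B3LYP-D3(BJ)/def2-SVP in the gas phase. The step itself carries a 2.9 kcal/mol reaction energy between the reactant and the product, each at its lowest located minimum, in electronic energy at B3LYP-D3(BJ)/def2-SVP in the gas phase.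

Now we change the basis set alone and go to B3LYP-D3(BJ)/6-31G(d). Here we have a barrier of 31.0 kcal/mol above the reactant at its lowest located minimum, in electronic energy at B3LYP-D3(BJ)/6-31G(d)//B3LYP-D3(BJ)/def2-SVP in the gas phase. For the two ends of the step, we write down a 7.1 kcal/mol reaction energy between the reactant and the product, each at its lowest located minimum, in electronic energy at B3LYP-D3(BJ)/6-31G(d)//B3LYP-D3(BJ)/def2-SVP in the gas phase. As for the shift, with B3LYP-D3(BJ)/def2-SVP as the reference, B3LYP-D3(BJ)/6-31G(d)//B3LYP-D3(BJ)/def2-SVP gives a barrier, counted from the reactant at its lowest located minimum, that is 4.2 kcal/mol higher, in electronic energy in the gas phase.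

Next, with the basis set held, comes B3LYP/6-31G(d). The barrier entry on our board is now a barrier of 32.0 kcal/mol above the reactant at its lowest located minimum, in electronic energy at B3LYP/6-31G(d)//B3LYP-D3(BJ)/def2-SVP in the gas phase. Beside it goes an 8.7 kcal/mol reaction energy between the reactant and the product, each at its lowest located minimum, in electronic energy at B3LYP/6-31G(d)//B3LYP-D3(BJ)/def2-SVP in the gas phase. We note the shift too: with B3LYP-D3(BJ)/def2-SVP as the reference, B3LYP/6-31G(d)//B3LYP-D3(BJ)/def2-SVP gives a barrier, counted from the reactant at its lowest located minimum, that is 5.2 kcal/mol higher, in electronic energy in the gas phase.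

Now we turn to the other family of levels, beginning with M06-2X/6-311+G(d,p). The calculation arrives at a barrier of 30.6 kcal/mol above the reactant at its lowest located minimum, in electronic energy at M06-2X/6-311+G(d,p)//B3LYP-D3(BJ)/def2-SVP in the gas phase. The entry for the two ends is a 4.2 kcal/mol reaction energy between the reactant and the product, each at its lowest located minimum, in electronic energy at M06-2X/6-311+G(d,p)//B3LYP-D3(BJ)/def2-SVP in the gas phase. On the shift, with B3LYP-D3(BJ)/def2-SVP as the reference, M06-2X/6-311+G(d,p)//B3LYP-D3(BJ)/def2-SVP gives a barrier, counted from the reactant at its lowest located minimum, that is 3.8 kcal/mol higher, in electronic energy in the gas phase.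

The last entry in the column is a barrier of 31.0 kcal/mol above the reactant at its lowest located minimum, in electronic energy at M06-2X/def2-TZVP//B3LYP-D3(BJ)/def2-SVP in the gas phase. Under it stands a 4.1 kcal/mol reaction energy between the reactant and the product, each at its lowest located minimum, in electronic energy at M06-2X/def2-TZVP//B3LYP-D3(BJ)/def2-SVP in the gas phase. To close the column, with B3LYP-D3(BJ)/def2-SVP as the reference, M06-2X/def2-TZVP//B3LYP-D3(BJ)/def2-SVP gives a barrier, counted from the reactant at its lowest located minimum, that is 4.2 kcal/mol higher, in electronic energy in the gas phase.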